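The exam question: for the step `Cl[C:3]1=[CH:4][C@H:7](c2ccccc2)[N:8]=[N:9][CH2:2]1>>Cl[C:3](/[CH:4]=[CH:7]\c1ccccc1)=[CH2:2].[N:8]#[N:9]`, how long are the breaking bonds C7-N8 and C2-N9 at the transition state, how far has that transition state come, and how high is the barrier?

The forecaster reasoned that the exceptionally strong triple bond of dinitrogen would pull this step strongly downhill. As drawn, from left to right, this step is a retro-Diels-Alder loss of dinitrogen from a 3,6-dihydropyridazine to a diene. The reactant `Cl[C:3]1=[CH:4][C@H:7](c2ccccc2)[N:8]=[N:9][CH2:2]1` is a six-membered ring. In it C7 carries the phenyl group, C3 carries the chlorine, and C2 is a bare methylene. C7-N8 and C2-N9 break. C7-C4 and C3-C2 rise to double bonds, C4-C3 drops to a single bond, and the nitrogen pair leaves as dinitrogen.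

The forecaster expected the pull of that triple bond to keep the barrier down. It argued that the phenyl group would lower the barrier somewhat by stabilizing the stretched C7-N8 bond. The forecaster reasoned that the phenyl group could delocalize the partial radical or cationic character building on C7. It expected C7-N8 to be the more stretched of the two bonds at the transition state. It thought that C2-N9 would stay shorter, since C2 would get no such help. The forecaster judged that both carbon-nitrogen bonds would be only moderately stretched. It expected the nitrogen-nitrogen and carbon-carbon bond orders to have shifted only partway. The forecaster concluded that the transition state would resemble the reactant more than the products and would be early, because the step should be so strongly downhill.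

Now the calculation. The path has a single stage, and its saddle point has a single imaginary frequency of 479i cm-1. Of the stretching of the two breaking bonds in the imaginary mode, C7-N8 makes up 53%, and of the stretching of the two breaking bonds in the imaginary mode, C2-N9 makes up 47%.

The phenyl side comes up next. The path starts from a C7-N8 distance of 1.52 Å at the reactant end of the path and reaches a C7-N8 distance of 1.95 Å at the transition state. The forecast of 2.18 Å for C7-N8 was 0.23 Å too long.

At the methylene end the calculation has a C2-N9 distance of 1.50 Å at the reactant end of the path, then a C2-N9 distance of 1.72 Å at the transition state. The forecast of 2.02 Å for C2-N9 was 0.30 Å too long.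

How far has the transition state come? By bond order is meant the Wiberg bond order in the IAO basis, by charge the IAO charge, at B3LYP-D3(BJ)/def2-SVP. The two breaking bonds appear as C7-N8 with a bond order of 0.50 at the transition state and C2-N9 with a bond order of 0.67. In the carbon chain stand C7-C4 with a bond order of 1.26, C3-C2 with a bond order of 1.20 and C4-C3 with a bond order of 1.57. The nitrogen pair appears as N9-N8 with a bond order of 2.34. C7-N8 has covered 45% of the way to its product bond order, and C2-N9 has covered 30% of the way to its product bond order. On average the two breaking bonds stand at 38% of their change in bond order. The blind forecast that the transition state would be early holds: this is an early transition state.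

The energies remain. Barriers are counted from the minimum at the reactant end of the path; unless something else is named they are given in electronic energy, in the gas phase, at B3LYP-D3(BJ)/def2-TZVP//B3LYP-D3(BJ)/def2-SVP. The step as a whole comes out with a reaction energy of -39.1 kcal/mol in electronic energy between the minima at the two ends of the path at B3LYP-D3(BJ)/def2-TZVP//B3LYP-D3(BJ)/def2-SVP in the gas phase.

Next comes the effect of a surrounding medium on the climb. Going from the gas phase to the SMD (solvation model based on density) continuum model of toluene at B3LYP-D3(BJ)/def2-SVP, in electronic energy, raises the barrier, counted from the reactant at its lowest located minimum, by 1.4 kcal/mol. Going from the gas phase to the SMD (solvation model based on density) continuum model of acetonitrile at B3LYP-D3(BJ)/def2-SVP, in electronic energy, raises the barrier, counted from the reactant at its lowest located minimum, by 2.7 kcal/mol.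

For the height of the barrier itself, keeping the structures of the saddle point and of the minima on both sides as B3LYP-D3(BJ)/def2-SVP gave them, the barrier in electronic energy above the minimum at the reactant end of the path in the gas phase is 9.5 kcal/mol at B3LYP-D3(BJ)/def2-SVP, 12.1 kcal/mol at M06-2X/6-311+G(d,p), 12.3 kcal/mol at M06-2X/def2-TZVP, 14.0 kcal/mol at ωB97X-D/6-311+G(d,p) and 8.1 kcal/mol at B3LYP-D3(BJ)/def2-TZVP. The blind forecast of 24.0 kcal/mol for the barrier in electronic energy above the minimum at the reactant end of the path at B3LYP-D3(BJ)/def2-TZVP//B3LYP-D3(BJ)/def2-SVP in the gas phase was 15.9 kcal/mol too high.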